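`C[N+:5](=[CH2:4])[N-:1]C(=O)C(F)(F)F.CO/[CH:9]=[CH:3]/C`

The bonds to make are C4-C3 and N1-C9. I write the step out: `C[N+:5](=[CH2:4])[N-:1]C(=O)C(F)(F)F.CO/[CH:9]=[CH:3]/C>>CO[C@H:9]1[N:1](C(=O)C(F)(F)F)[N:5](C)[CH2:4][C@@H:3]1C`. C4-N5 drops to a single bond, and C3-C9 drops to a single bond. I check the left side. N5 carries a methyl group and a formal plus charge, and N1 carries the trifluoroacetyl group and a formal minus charge. C4 is a methylene end. In the other molecule, C9 bears the methoxy group and C3 bears a methyl group. The product has a ring of five atoms: C9, N1, N5, C4 and C3. That settles the connectivity, and I move on.

As drawn, from left to right, this step is a 1,3-dipolar cycloaddition of an azomethine imine to an alkene.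

The transition state is endo. Endo and exo go by the alkene's methyl group here, and not by its ether group. The saddle point and the minima on both sides were optimised at B3LYP-D3(BJ)/def2-SVP. Every other level is a single point on those geometries. Now my questions. How high is this saddle point above the starting molecules? How much does that number change from one level to another? How far down does the product lie at each level? I take these in a fixed order and commit to it: shifts, then barriers, then reaction energies.

Unless something else is named, barriers are counted from the separated molecules and given in electronic energy, in the gas phase, at B3LYP-D3(BJ)/def2-SVP.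

I stay on the same basis set for the opening comparison: with B3LYP-D3(BJ)/def2-SVP as the reference, B3LYP/def2-SVP//B3LYP-D3(BJ)/def2-SVP gives a barrier, counted from the separated molecules, that is 10.7 kcal/mol higher, in electronic energy in the gas phase. Next I keep the functional of the reference and change the basis set: with B3LYP-D3(BJ)/def2-SVP as the reference, B3LYP-D3(BJ)/def2-TZVP//B3LYP-D3(BJ)/def2-SVP gives a barrier, counted from the separated molecules, that is 5.1 kcal/mol higher, in electronic energy in the gas phase. Two levels remain, and each changes both functional and basis set. I take the one named in the next place: with B3LYP-D3(BJ)/def2-SVP as the reference, PBE0-D3(BJ)/def2-TZVP//B3LYP-D3(BJ)/def2-SVP gives a barrier, counted from the separated molecules, that is 3.3 kcal/mol higher, in electronic energy in the gas phase. That leaves the final level on my list: with B3LYP-D3(BJ)/def2-SVP as the reference, ωB97M-V/def2-TZVP//B3LYP-D3(BJ)/def2-SVP gives a barrier, counted from the separated molecules, that is 5.9 kcal/mol higher, in electronic energy in the gas phase.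

Those are the shifts. Now I write down the barriers themselves, in the same order, beginning from the reference. The geometry's own level gives a 2.5 kcal/mol barrier at B3LYP-D3(BJ)/def2-SVP in the gas phase, in electronic energy, above the separated molecules. Next in line stands a 13.2 kcal/mol barrier at B3LYP/def2-SVP//B3LYP-D3(BJ)/def2-SVP in the gas phase, in electronic energy, above the separated molecules. Then I note a 7.6 kcal/mol barrier at B3LYP-D3(BJ)/def2-TZVP//B3LYP-D3(BJ)/def2-SVP in the gas phase, in electronic energy, above the separated molecules. After it comes a 5.8 kcal/mol barrier at PBE0-D3(BJ)/def2-TZVP//B3LYP-D3(BJ)/def2-SVP in the gas phase, in electronic energy, above the separated molecules. The list of barriers closes with an 8.4 kcal/mol barrier at ωB97M-V/def2-TZVP//B3LYP-D3(BJ)/def2-SVP in the gas phase, in electronic energy, above the separated molecules.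

One question is still open: the far end of the path, where C4-C3 and N1-C9 stand in the finished ring. I go through the same five levels again. The reference level gives a reaction energy of -47.1 kcal/mol at B3LYP-D3(BJ)/def2-SVP in the gas phase, in electronic energy, between the separate, relaxed molecules of the two sides. Beside it I place a reaction energy of -37.8 kcal/mol at B3LYP/def2-SVP//B3LYP-D3(BJ)/def2-SVP in the gas phase, in electronic energy, between the separate, relaxed molecules of the two sides. Then comes a reaction energy of -38.0 kcal/mol at B3LYP-D3(BJ)/def2-TZVP//B3LYP-D3(BJ)/def2-SVP in the gas phase, in electronic energy, between the separate, relaxed molecules of the two sides. Next I have a reaction energy of -48.0 kcal/mol at PBE0-D3(BJ)/def2-TZVP//B3LYP-D3(BJ)/def2-SVP in the gas phase, in electronic energy, between the separate, relaxed molecules of the two sides. My last entry is a reaction energy of -49.3 kcal/mol at ωB97M-V/def2-TZVP//B3LYP-D3(BJ)/def2-SVP in the gas phase, in electronic energy, between the separate, relaxed molecules of the two sides.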